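Let us start at the reactant end of the path, where every bond stands as drawn, and you can read the whole change off this one line: `C=CC[N+:7](=[CH2:1])[O-:5].COB(OC)[CH:9]=[CH2:6]>>C=CC[N:7]1[CH2:1][CH2:6][C@H:9](B(OC)OC)[O:5]1`. Take the left partner. N7 carries the positive formal charge and O5 the negative one; N7 is joined to O5 by a single bond and to C1 by a double bond, and it also bears an allyl group. Now the right partner. C6 and C9 share a double bond, C6 is a bare methylene end, and C9 carries the dimethoxyboryl group, attached through boron. The step drawn here, read from left to right, is a 1,3-dipolar cycloaddition of a nitrone to an alkene.

Which bonds have to change? Compare the two sides of the line and you can tick them off yourself. C1-C6 forms and O5-C9 forms, so two new bonds appear. C1-N7 drops to a single bond, and C6-C9 drops to a single bond. The allyl group and the dimethoxyboryl group are drawn unchanged on the right. The drawn product holds a five-membered ring of N7, C1, C6, C9 and O5. At the transition state the reacting atoms form a ring of five atoms, and its shape is endo, with the dimethoxyboryl group as the reference group.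

You need two conventions for what comes next. The setting, unless another is named: electronic energy, B3LYP-D3(BJ)/def2-SVP, the gas phase, with a barrier measured from the complex of the two partners. The bond orders are of Wiberg's kind, in the IAO basis and the charges are IAO charges.

Now walk along the path, and keep your eye on the pairs C1 with C6 and O5 with C9. On the climb, the point at 24% of the stretch of the path in which the bonds change has an electronic energy at B3LYP-D3(BJ)/def2-SVP in the gas phase of 6.6 kcal/mol above the complex of the two partners, with 2.38 Å for C1-C6 (bond order 0.18), 2.44 Å for O5-C9 (0.12).

Where does the transition state lie? The transition state lies at 45% of the stretch of the path in which the bonds change. And how high does it stand? The computed climb comes out as a 10.1 kcal/mol barrier at B3LYP-D3(BJ)/def2-SVP in the gas phase, in electronic energy, above the complex of the two partners. Beside it stands a 14.0 kcal/mol barrier at ωB97M-V/def2-TZVP//B3LYP-D3(BJ)/def2-SVP in the gas phase, in electronic energy, above the complex of the two partners. How far have the two forming bonds come at that saddle point? The two forming bonds have made 38% of their change in bond order at the transition state, on average: by that measure (under 40% early, over 60% late) it is early; where it lies on the way, in per cent of the stretch, is another measure. The path has a single stage.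

On the other side of the barrier, look once more at C1-C6 and O5-C9: the point at 98% of the stretch of the path in which the bonds change has an electronic energy at B3LYP-D3(BJ)/def2-SVP in the gas phase of 13.3 kcal/mol below the complex of the two partners, with 1.56 Å for C1-C6 (bond order 0.96), 1.63 Å for O5-C9 (0.80). The point at 98% of that stretch is not the path's end: its energy stands 5.9 kcal/mol above the minimum at the product end of the path. The calculation gives a -19.2 kcal/mol reaction energy at B3LYP-D3(BJ)/def2-SVP in the gas phase, in electronic energy, between the minima at the two ends of the path.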